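When this azide and this cyano group join into one ring, how far is the reaction energy corrected between its two kinds, and which way?

Let us start with the ring of atoms in which the bonds change, the five-membered ring on the right of this reaction: `C[N:8]=[N+:5]=[N-:7].CC(C)N(C)[C:3]#[N:9]>>CC(C)N(C)[c:3]1[n:8](C)[n:5][n:7][n:9]1`.

The step drawn here, read from left to right, is a 1,3-dipolar cycloaddition of an organic azide to a cyano group.

Three of the ring atoms come from methyl azide, `C[N:8]=[N+:5]=[N-:7]`, a chain that runs N8, N5, N7. The formal plus charge stands on N5 and the formal minus charge on N7. A methyl group stands on N8. The other two ring atoms come from the second reactant, `CC(C)N(C)[C:3]#[N:9]`, a cyanamide whose cyano group consists of C3 and N9. C3 carries the amino nitrogen, which bears a methyl group and an isopropyl group.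

The right side holds one molecule, the tetrazole `CC(C)N(C)[c:3]1[n:9][n:7][n:5][n:8]1C`. Two bonds form: N8-C3 and N7-N9. No bond breaks. Read in a Kekulé form of the product, N8-N5 drops to a single bond, and C3-N9 drops to a double bond. The ring runs N8, N5, N7, N9, C3 and closes at the new bond to N8. The methyl group on N8 and the amino nitrogen on C3 are now substituents on neighbouring ring atoms. The product carries no formal charges.

Geometries, harmonic frequencies and energies are all computed at B3LYP-D3(BJ)/def2-SVP in the gas phase; a reaction energy here is the product side's energy less the reactant side's, taken between the separate, relaxed molecules of the two sides; the class is one in which two molecules become one. In electronic energy the reaction energy is -33.4 kcal/mol, with zero-point energy -28.9 kcal/mol: this step's correction comes to +4.5 kcal/mol. The correction is a change in zero-point energy, the energy that every vibration keeps even at absolute zero: where two molecules join, part of their translation and rotation turns into new vibrations, which add to the product side's zero-point energy. Over 30,156 computed steps of every class in which two molecules become one (up to 28 non-hydrogen atoms), the corrections centre on a median of +4.5 kcal/mol, with four in five between +3.4 kcal/mol and +5.6 kcal/mol; where no class is known, the rule by the count of molecules serves: add 4.5 kcal/mol to the electronic reaction energy and keep a margin of 1.1 kcal/mol. That margin comes from the classes counted, most of them cycloadditions, and holds less often outside them. +4.0 kcal/mol is the median correction of 31 counted steps of this one class; four in five of them lie from +3.8 kcal/mol to +4.3 kcal/mol; this step's own correction lies over that range. On a further step of the class the estimate of the reaction energy with zero-point energy is its electronic reaction energy plus 4.0 kcal/mol, with a margin of 0.3 kcal/mol (how far that range reaches from its median: at least four in five of the counted steps stay within that margin); neither margin says how accurate a reaction energy is at this level: each measures the spread of the correction. For this step the estimate by the count of molecules, -28.9 kcal/mol, meets the computed value to the tenth. By the class's rule the estimate is -33.4 kcal/mol plus 4.0 kcal/mol, or -29.4 kcal/mol: a gap of 0.5 kcal/mol to the computed -28.9 kcal/mol, outside that rule's margin of 0.3 kcal/mol; here the rule by the count of molecules comes nearer.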